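Take the reaction as drawn, `C[C:9](=[O:7])/[C:4](O)=[CH:2]/N>>C[C:9]1=[C:4](O)[C@@H:2](N)[O:7]1`, and read off the groups around the reacting atoms: C9 carries a methyl group and a double bond to O7, C4 next to it carries a hydroxyl group, and C2 at the other end of the carbon-carbon double bond carries an amino group and one hydrogen. The steps of one class all share one pattern of changing bonds between the same elements; in this step a carbon-oxygen bond forms, a carbon-carbon single bond becomes a double bond, a carbon-carbon double bond becomes a single bond and a carbon-oxygen double bond becomes a single bond; the members are steps that start from one molecule, taken from a public data set and computed anew. In the steps of one class the same bonds change and the same ones share an atom; the members have at most 8 non-hydrogen atoms.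

What is the reactant, then? It is one open chain, a methyl ketone whose carbonyl carbon C9 is bonded to C4 of a carbon-carbon double bond, with the hydroxyl group on one alkene carbon and the amino group on the other. Which bonds change? The new bond is C2-O7, between the carbonyl oxygen and the amino-bearing carbon. C4-C2 drops to a single bond, C4-C9 rises to a double bond, and C9-O7 drops to a single bond. At the transition state the reacting atoms form a ring of four atoms. And what is new in the product, `C[C:9]1=[C:4](O)[C@@H:2](N)[O:7]1`? It has a four-membered ring of three carbons and one oxygen, with a carbon-carbon double bond inside it. C2 now bears O7, the amino group and one hydrogen, and it is a stereocentre as drawn; C9 bears O7 and the methyl group; C4 bears the hydroxyl group.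

B3LYP-D3(BJ)/def2-SVP, gas phase, for energies, geometries and harmonic frequencies alike; in this class one molecule passes through the saddle point, and both barriers count from the minimum at the reactant end of the path. Zero-point energy is what a molecule's vibrations keep at absolute zero; a barrier takes in its change from starting point to saddle point. This step's barrier is 42.0 kcal/mol in electronic energy and 41.7 kcal/mol with zero-point energy: a correction of -0.3 kcal/mol. Over 108 counted steps of the class: a median correction of -0.9 kcal/mol, -1.6 kcal/mol to -0.3 kcal/mol for four in five; this step's correction lies at the upper end of that range. For a further step of the class: its electronic barrier less 0.9 kcal/mol, margin 0.7 kcal/mol: enough in at least four of five counted steps. Here: 42.0 kcal/mol less 0.9 kcal/mol leaves 41.1 kcal/mol, against 41.7 kcal/mol computed: 0.6 kcal/mol apart, inside the margin.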